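The question: for the step `Fc1cccc([C@H:8]2O[CH2:1][CH:3]=[CH:2]2)c1>>Fc1cccc(-[c:8]2o[cH:1][cH:3][cH:2]2)c1.[H][H]`, how high is the barrier, how long are the changing bonds at the transition state, and where along the path does that transition state stand?

On seeing the structures, the forecaster reasoned that H8 and H1 should leave in one motion from the two saturated ring carbons and join into a hydrogen molecule. The drawn reactant holds a five-membered ring made of the oxygen and the carbons C1, C3, C2 and C8. C8 bears H8 and the fluorophenyl group, C1 bears H1, and both of these carbons flank the ring oxygen. C2 and C3 carry the double bond of the ring. On the right of the arrow the ring is a furan with the fluorophenyl group still on C8, and a hydrogen molecule stands beside it. H8-H1 forms, while H8-C8 and C1-H1 break. C8-C2 rises to a double bond, C3-C1 rises to a double bond, and C2-C3 drops to a single bond.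

As drawn, from left to right, this step is a loss of dihydrogen from a five-membered ring (a 1,4-elimination across the ring).

The forecaster argued that electrons would move in a closed cycle and that the new furan ring would supply the driving force. It reasoned that the cost would lie in the two carbon-hydrogen bonds, which would have to stretch before the new H8-H1 bond could pay them back. It thought that H8 and H1 would need to be brought into the same region of space, and that this would add to the cost. The forecaster expected the fluorophenyl group on C8 to help, since it should stabilise the radical or cationic character developing at C8 as H8-C8 loosens. The forecaster assumed that the ring oxygen would lower the cost by passing electrons into the new ring. The forecaster concluded with a single figure for the barrier.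

For the geometry, the forecaster pictured both carbon-hydrogen bonds stretched yet unbroken and the H8-H1 contact already established. It reasoned out one length for C1-H1 and another for H8-H1. The forecaster concluded that breaking and making should be in balance, which would place the transition state centrally along the path.

Now to the calculation, taking the energy of the step before its geometry. For the energies, barriers are counted from the minimum at the reactant end of the path; unless something else is named they are given in electronic energy, in the gas phase, at M06-2X/def2-TZVP//B3LYP-D3(BJ)/def2-SVP. Between `Fc1cccc([C@@H]2C=CCO2)c1` and its products lies a reaction energy of 7.8 kcal/mol in electronic energy between the minima at the two ends of the path at M06-2X/def2-TZVP//B3LYP-D3(BJ)/def2-SVP in the gas phase. The climb comes out as a 53.0 kcal/mol barrier in electronic energy above the minimum at the reactant end of the path at M06-2X/def2-TZVP//B3LYP-D3(BJ)/def2-SVP in the gas phase. The blind forecast of 44.0 kcal/mol for the barrier in electronic energy above the minimum at the reactant end of the path at M06-2X/def2-TZVP//B3LYP-D3(BJ)/def2-SVP in the gas phase lies 9.0 kcal/mol under the calculated value.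

The next matter is the geometry of the three bonds that form or break. The path opens with H8-C8 measuring 1.11 Å at the reactant end of the path and C1-H1 measuring 1.11 Å. Start with the new bond between the two hydrogens. The optimised geometry has H8-H1 measuring 1.07 Å at the transition state. The forecast of 1.02 Å for H8-H1 is 0.05 Å shorter than the calculated value and counts as a hit. The path ends with H8-H1 measuring 0.76 Å at the product end of the path.

The next bond to ask about lies on the other side of the ring oxygen from C8. That same geometry has C1-H1 measuring 1.46 Å at the transition state. The forecast of 1.42 Å for C1-H1 is 0.04 Å shorter than the calculated value and counts as a hit. H8-C8 at the transition state, 1.52 Å, is longer than C1-H1, 1.46 Å.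

Lengths leave the extent of change open, and bond orders come next. For these, the charges are IAO charges and the bond orders are of Wiberg's kind, in the IAO basis, at B3LYP-D3(BJ)/def2-SVP. The bond order of H8-C8 at the transition state, 0.45, and that of C1-H1, 0.49, are about the same. The new bond carries a bond order of 0.40 for H8-H1 at the transition state. The other three bonds that change lie inside the ring, and the calculation has a bond order of 1.20 for C8-C2, a bond order of 1.22 for C3-C1 and a bond order of 1.65 for C2-C3.

The two leaving hydrogens can be followed by their charges as well. The path opens with H8 with a charge of 0.13 e at the reactant end of the path and H1 with a charge of 0.13 e. The optimised saddle geometry has H8 with a charge of 0.00 e at the transition state and H1 with a charge of 0.02 e.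

What remains is where the transition state stands along the path. The path runs in one stage. Along the path H8-C8 and C1-H1 change together. H8-C8 has covered 51% of the way to its product bond order at the transition state, and C1-H1 has covered 47% of the way to its product bond order. H8-C8 and C1-H1 are about equally far along at the transition state. H8-H1 has covered 40% of the way to its product bond order at the transition state. The three forming and breaking bonds have made 46% of their change in bond order on average. The blind forecast that the transition state would be central holds: the saddle point is central.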